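At the reactant end two separate molecules lie side by side and every bond is still as drawn. One is `CC(=O)[C:5]#[N+:9][O-:1]`, a chain in which an acetyl group hangs on C5, C5 is triply bonded to a positively charged N9, and N9 carries the negatively charged O1. The other is `C=CC[CH:7]=[CH2:6]`, a five-carbon chain with a double bond at each end. Only the C7-C6 double bond takes part. The second alkene stays as it is and ends up in the allyl side chain of the product `C=CC[C@@H:7]1[C:5](C(C)=O)=[N:9][O:1][CH2:6]1`.

Reading reactants against product tells what has to happen. C5-C7 forms and O1-C6 forms, so a ring closes. The product ring holds five atoms: C7, C5, N9, O1 and C6. Inside it, C5-N9 drops to a double bond and C7-C6 drops to a single bond. The acetyl group remains on C5 and the allyl group remains on C7, so these two substituents stand on neighbouring ring carbons. The methylene C6 is the carbon that ends up attached to oxygen.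

That leaves the things a drawing cannot tell. Does the ring close in one go, or is there a stop on the way? Where along the bond changes does the top of the hill lie? How high is it? How far have the two new bonds come at that place, and where do they stand at the product end?

Some bookkeeping comes ahead of the figures. For everything said about bonding, the charges are IAO charges and the bond orders are of Wiberg's kind, in the IAO basis. For the energies, what follows is electronic energy at B3LYP-D3(BJ)/def2-SVP in the gas phase wherever nothing else is named, with each barrier counted from the complex of the two partners.

On the question of a stop on the way, the path runs in one stage. There is then a single summit to locate, and judged by how far the bond changes have come, the transition state is early.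

The place to look is that summit, where the five reacting atoms make up the ring and the two gaps C5-C7 and O1-C6 are the distances to watch. In the computed path, at 29% of the stretch of the path in which the bonds change the electronic energy at B3LYP-D3(BJ)/def2-SVP in the gas phase is 13.8 kcal/mol above the complex of the two partners, with C5-C7 at 2.22 Å (bond order 0.27), O1-C6 at 2.47 Å (0.18).

The height of that summit is the figure a chemist wants for planning. The geometry's own method yields a barrier in electronic energy above the complex of the two partners at B3LYP-D3(BJ)/def2-SVP in the gas phase that comes to 13.8 kcal/mol. A second energy evaluation on the same geometry returns a barrier in electronic energy above the complex of the two partners at ωB97M-V/def2-TZVP//B3LYP-D3(BJ)/def2-SVP in the gas phase that comes to 16.2 kcal/mol.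

Each of the two new bonds also has a marker of its own progress along the path. For the carbon-carbon bond, C5-C7 reaches half of its change at 44% of the stretch of the path in which the bonds change. For the carbon-oxygen bond, O1-C6 reaches half of its change at 56% of that stretch.

What remains is the product end, where the thing to check is the state of the two ring-closing bonds and the energy of the system there. The calculation finds that at 99% of the stretch of the path in which the bonds change the electronic energy at B3LYP-D3(BJ)/def2-SVP in the gas phase is 33.8 kcal/mol below the complex of the two partners, with C5-C7 at 1.54 Å (bond order 0.96), O1-C6 at 1.64 Å (0.84).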